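We start with what is on the board. `[CH2:6]=[N+:4]=[N-:9]` has a methylene end, C6, joined to the central nitrogen N4, and N9 stands at the far terminus with no group on it. `N#CC[C:2]#[CH:1]` has a triple bond between C1 and C2. C1 bears one hydrogen. C2 bears a methylene group, and that methylene carries the cyano group: together they make a cyanomethyl arm. Each partner offers us two reacting ends, C6 and N9 on one side, C1 and C2 on the other. Two ends can meet two ends in two ways, and each way closes a five-membered ring.

Here is one way: `[CH2:6]=[N+:4]=[N-:9].N#CC[C:2]#[CH:1]>>N#CC[C:2]1=[CH:1][CH2:6][N:4]=[N:9]1`. In it C6-C1 forms and N9-C2 forms. The arm-bearing carbon ends up bonded to a nitrogen, and we call this the substituted carbon at nitrogen path. Here is the other way: `[CH2:6]=[N+:4]=[N-:9].N#CC[C:2]#[CH:1]>>N#CC[C:2]1=[CH:1][N:9]=[N:4][CH2:6]1`. Now C6-C2 forms and N9-C1 forms. The arm-bearing carbon ends up bonded to the methylene carbon, and we call this the substituted carbon at carbon path. In both drawings C6-N4 drops to a single bond and C1-C2 drops to a double bond. The ring of `N#CC[C:2]1=[CH:1][CH2:6][N:4]=[N:9]1` holds C2 beside N9, and the ring of `N#CC[C:2]1=[CH:1][N:9]=[N:4][CH2:6]1` holds C2 beside C6.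

What might we say with nothing but these drawings? The forecaster reasoned that C6 would be the electron-rich attacking end, and that N9 would be the end that accepts electrons. It reasoned that the cyanomethyl group would pull weakly on the triple bond through its saturated link, and that C1 would then have the larger coefficient in the empty orbital. It thought that the arm would leave C2 the less open carbon, and that the two hydrogens on C6 would make that terminus the wider one. The forecaster argued that both effects would point the same way, with C6 going to C1 and the slim N9 going to C2. The forecaster expected that the substituted carbon at nitrogen path would have the lower barrier.

Here the level is ωB97M-V/def2-TZVP//B3LYP-D3(BJ)/def2-SVP in the gas phase, energies are told in electronic energy and a barrier is measured from the separated molecules, save where something else is named. The blind forecast that the substituted carbon at nitrogen path would have the lower barrier does not hold: the barrier in electronic energy above the separated molecules at ωB97M-V/def2-TZVP//B3LYP-D3(BJ)/def2-SVP in the gas phase on the substituted carbon at carbon path, 14.8 kcal/mol, and that on the substituted carbon at nitrogen path, 14.4 kcal/mol, are about the same.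

Let us now walk each path to its saddle point. On each path the reacting atoms form a ring of five atoms at the transition state. Charges are IAO charges and bond orders are Wiberg bond orders in the IAO basis, at B3LYP-D3(BJ)/def2-SVP. The transition state is early in both paths. The two paths are about the same in the mean share of their change in bond order that the two forming bonds have made and the charge on C6, all at the transition state. On the substituted carbon at nitrogen path we find a synchronicity of 0.81 at the transition state of the substituted carbon at nitrogen path. The substituted carbon at carbon path comes with a synchronicity of 0.86 at the transition state of the substituted carbon at carbon path.

Where does this leave the two barriers on our board? The barrier in electronic energy above the separated molecules at ωB97M-V/def2-TZVP//B3LYP-D3(BJ)/def2-SVP in the gas phase of the substituted carbon at nitrogen path and that of the substituted carbon at carbon path lie 0.4 kcal/mol apart, which counts as about the same. The substituted carbon at nitrogen path and the substituted carbon at carbon path lie too close to name a winner.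

Now we go atom by atom, beginning with the terminal nitrogen, which meets a different alkyne carbon on each path. The charge on N9 at the transition state of the substituted carbon at nitrogen path, -0.11 e, is more negative than that at the transition state of the substituted carbon at carbon path, -0.08 e. Next come the two alkyne carbons. The saddle point of the substituted carbon at nitrogen path has -0.22 e on C1 at the transition state of the substituted carbon at nitrogen path and -0.07 e on C2. Across the board, the saddle point of the substituted carbon at carbon path has -0.24 e on C1 at the transition state of the substituted carbon at carbon path and -0.06 e on C2.

We turn to the two rings at the far end of the arrows. The reaction energy in electronic energy between the separate, relaxed molecules of the two sides at ωB97M-V/def2-TZVP//B3LYP-D3(BJ)/def2-SVP in the gas phase on the substituted carbon at nitrogen path, -60.9 kcal/mol, is lower than that on the substituted carbon at carbon path, -57.9 kcal/mol. The board has room for one pair of barriers still. The barrier in electronic energy above the separated molecules at B3LYP-D3(BJ)/def2-SVP in the gas phase on the substituted carbon at carbon path, 11.5 kcal/mol, and that on the substituted carbon at nitrogen path, 11.0 kcal/mol, are about the same.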